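`C/[CH:8]=[C:1](/N)[NH:3][C:6](=O)O`

Notes to self on the carboxyl shift. The ring in which everything happens is C1, N3, C6 and C8: at the saddle point these four reacting atoms close a ring of four atoms. The starting structure is `C/[CH:8]=[C:1](/N)[NH:3][C:6](=O)O`. There C8 is the alkene carbon that carries the methyl group, C1 is its partner and bears the amino group, N3 hangs on C1, and C6 is the carbon of the carboxyl group on N3. The product is `[H]/[N:3]=[C:1](\N)[C@@H:8](C)[C:6](=O)O`.

Reading the two drawings side by side: N3-C6 breaks and C6-C8 forms, so the carboxyl group leaves nitrogen and lands on carbon. N3-C1 rises to a double bond, and C1-C8 drops to a single bond. N3 keeps its hydrogen throughout. C8 ends up with four different neighbours, so it becomes a stereocentre.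

The saddle point and the minima on both sides of it were optimised once; the other levels are single points on those structures. Convention for everything below: the level is B3LYP-D3(BJ)/def2-SVP in the gas phase and the energies are given in electronic energy, unless something else is named; a barrier is counted from the minimum at the reactant end of the path.

Questions I want answered before quoting any barrier for this step. What does leaving out the dispersion term do to the number? What does a change of both functional and basis set do to it? How high is the barrier at each level?

Shifts come ahead of the absolute values. Without the dispersion term, set against B3LYP-D3(BJ)/def2-SVP, B3LYP/def2-SVP//B3LYP-D3(BJ)/def2-SVP moves the barrier, counted from the minimum at the reactant end of the path, by 0.1 kcal/mol, which counts as about the same, both in electronic energy in the gas phase. For the other single point, set against B3LYP-D3(BJ)/def2-SVP, M06-2X/def2-TZVP//B3LYP-D3(BJ)/def2-SVP raises the barrier, counted from the minimum at the reactant end of the path, by 1.8 kcal/mol, both in electronic energy in the gas phase.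

Now the barriers themselves, levels in the same order: with the saddle point and the minima on both sides kept as optimised at B3LYP-D3(BJ)/def2-SVP, the barrier in electronic energy above the minimum at the reactant end of the path in the gas phase comes to 55.8 kcal/mol at B3LYP-D3(BJ)/def2-SVP, 55.8 kcal/mol at B3LYP/def2-SVP and 57.7 kcal/mol at M06-2X/def2-TZVP.

Reaction energies get their own paragraph. For the geometry's own level the calculation gives a reaction energy in electronic energy between the minima at the two ends of the path at B3LYP-D3(BJ)/def2-SVP in the gas phase that comes to -7.8 kcal/mol. The dispersion-free single point has a reaction energy in electronic energy between the minima at the two ends of the path at B3LYP/def2-SVP//B3LYP-D3(BJ)/def2-SVP in the gas phase that comes to -7.5 kcal/mol. The remaining single point comes with a reaction energy in electronic energy between the minima at the two ends of the path at M06-2X/def2-TZVP//B3LYP-D3(BJ)/def2-SVP in the gas phase that comes to -6.5 kcal/mol.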